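`C=[CH:2][C:8](=[O:7])/[N:4]=[C:6](/N)O`

Let us begin with what is on the board. C2 is the inner carbon of a vinyl group, and it sits on C8. C8 also carries O7 as a carbonyl oxygen and is joined by a single bond to N4. N4 is double-bonded to C6, and C6 bears an amino group and a hydroxy group. So two carbons, C8 and C6, flank N4, and the vinyl group starts out on just one of them. Here is the step as we draw it: `C=[CH:2][C:8](=[O:7])/[N:4]=[C:6](/N)O>>C=[CH:2][C:6](N)(O)[N:4]=[C:8]=[O:7]`.

Reading across the arrow, we see the vinyl group move from C8 to C6. C6-C2 forms and C8-C2 breaks. C8-N4 rises to a double bond, and C6-N4 drops to a single bond. C8-O7 is drawn double on both sides. On the right, C8 has two double bonds, to N4 and to O7, and that unit is an isocyanate. C6 has four single bonds there, to C2, to N4, to the amino nitrogen and to the hydroxy oxygen. The amino and hydroxy groups stay on C6 on both sides of the arrow.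

We will want a measure for how far each of these bonds has moved: the charges are IAO charges and the bond orders are of Wiberg's kind, in the IAO basis.

Now, what would one expect from the structures alone? The forecaster reasoned that a thermal suprafacial shift across N4 would be electronically disfavoured. It argued that C2, C8, N4 and C6 would have to close a four-membered arrangement, and that this would be hard on the partial bonds. Neither end of the shift should offer much help. The vinyl carbon should be poor at bridging, and the amino and hydroxy groups should make C6 a weak electrophile. The forecaster expected a reaction that runs uphill, because the vinyl group would give up its conjugation with the carbonyl. That should push the transition state late. The forecaster argued that C8-C2 would run ahead of C6-C2, because the leaving fragment would start to gain the stabilisation of the isocyanate as soon as C8 loosened its grip on C2. It concluded that the path would run in two stages through a single transition state.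

Let us now walk the path from the reactant end, with the calculation in hand. Energies are given in electronic energy at B3LYP-D3(BJ)/def2-SVP in the gas phase, unless something else is named, and a barrier is counted from the minimum at the reactant end of the path. We keep our eyes on C2 and its two carbon partners, C6 and C8. 3% into the stretch of the path in which the bonds change, the electronic energy at B3LYP-D3(BJ)/def2-SVP in the gas phase stands at 43.2 kcal/mol above the minimum at the reactant end of the path; C6-C2 is 2.44 Å long (bond order 0.02), C8-C2 is 1.56 Å long (0.93).

Where along this stretch does the saddle point lie? The transition state comes at 55% of the stretch of the path in which the bonds change. The blind forecast that the transition state would be late does not hold: judged by how far the bond changes have come, the transition state is central.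

What do the two partners of C2 look like at the top? 55% into the stretch of the path in which the bonds change, the electronic energy at B3LYP-D3(BJ)/def2-SVP in the gas phase stands at 80.5 kcal/mol above the minimum at the reactant end of the path; C6-C2 is 1.99 Å long (bond order 0.42), C8-C2 is 1.91 Å long (0.43). The height of that climb comes out as a barrier of 80.5 kcal/mol in electronic energy above the minimum at the reactant end of the path at B3LYP-D3(BJ)/def2-SVP in the gas phase. Beside it stands a barrier of 79.0 kcal/mol in electronic energy above the minimum at the reactant end of the path at ωB97M-V/def2-TZVP//B3LYP-D3(BJ)/def2-SVP in the gas phase. The blind forecast of 52.0 kcal/mol for the barrier in electronic energy above the minimum at the reactant end of the path at B3LYP-D3(BJ)/def2-SVP in the gas phase was 28.5 kcal/mol too low.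

Next comes the sequence of the two carbon-carbon bonds at C2. C8-C2 is half changed at 49% of the stretch of the path in which the bonds change, and C6-C2 is half changed at 59% of that stretch. The blind forecast that C8-C2 would change before C6-C2 along the path has the numbers leaning in its favour: they put C8-C2 ahead, though not by enough on every measure for a firm call.

Then the shape of the whole path. The forecast that the path would run in two stages does not hold: the path has a single stage.

Beyond the saddle point, we return to C2 and its partners one more time. 96% into the stretch of the path in which the bonds change, the electronic energy at B3LYP-D3(BJ)/def2-SVP in the gas phase stands at 51.0 kcal/mol above the minimum at the reactant end of the path; C6-C2 is 1.66 Å long (bond order 0.89), C8-C2 is 2.24 Å long (0.06). The point at 96% of that stretch is not the path's end: its energy stands 22.2 kcal/mol above the minimum at the product end of the path. The calculation gives a reaction energy of 28.8 kcal/mol in electronic energy between the minima at the two ends of the path at B3LYP-D3(BJ)/def2-SVP in the gas phase.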